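I write the step down as drawn: `C[C@@:7](Oc1ccccc1)([CH2:1][CH:6]=[CH2:5])[CH:3]=[CH2:8]>>C/[C:7](Oc1ccccc1)=[CH:3]/[CH2:8][CH2:5][CH:6]=[CH2:1]`. The forecaster thought of C7 at once. It reasoned that the methyl and phenoxy groups on that carbon would both act as donors.

I check the drawing atom by atom. C7 carries a methyl group, the oxygen of the phenoxy group, C1 and C3. C1 is a methylene joined to C6, and C6 is double bonded to C5. C3 is double bonded to C8. The chain therefore runs C5, C6, C1, C7, C3, C8, and its two ends are the terminal carbons C5 and C8. C1-C7 breaks and C5-C8 forms. C6-C1 rises to a double bond, and so does C7-C3. C5-C6 drops to a single bond, and so does C3-C8. The phenyl ring stands outside all of these changes. The methyl group and the oxygen stay on C7.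

As drawn, from left to right, this step is a Cope rearrangement.

Now I follow the forecaster's line to its end. It reasoned that the two groups should weaken C1-C7. It argued that they should also ease the partial radical or cationic character expected at C7 as that bond stretched. The forecaster judged that the new double bond at C7 would make the product side attractive. It expected conjugation through the oxygen with the ring, and it expected a clearly downhill step. The forecaster concluded that the groups and the downhill step should trim the barrier of the bare parent diene. For the geometry, the forecaster pictured a more dissociative transition state, with C1-C7 stretched past a normal single bond. It expected C5-C8 to stay long because the forming end carries no stabilising substituent. The forecaster inferred that a long forming bond in a downhill step would make the transition state early.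

That is the forecast, and I set it aside. I open the calculation and ask how high the climb is.

Here the level is ωB97M-V/def2-TZVP//B3LYP-D3(BJ)/def2-SVP in the gas phase, energies are told in free energy (harmonic, 1 M) and a barrier is measured from the minimum at the reactant end of the path, save where something else is named.

The calculation gives a barrier of 36.0 kcal/mol in free energy (harmonic, 1 M) above the minimum at the reactant end of the path at ωB97M-V/def2-TZVP//B3LYP-D3(BJ)/def2-SVP in the gas phase.

The blind forecast of 31.0 kcal/mol for the barrier in free energy (harmonic, 1 M) above the minimum at the reactant end of the path at ωB97M-V/def2-TZVP//B3LYP-D3(BJ)/def2-SVP in the gas phase lies 5.0 kcal/mol under the calculated value.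

Next I look at the two ends of the path. The calculation also has a reaction energy that comes to -5.7 kcal/mol in free energy (harmonic, 1 M) between the minima at the two ends of the path at ωB97M-V/def2-TZVP//B3LYP-D3(BJ)/def2-SVP in the gas phase.

I move to the saddle point itself. The six reacting atoms form a ring there, in the chair shape. The optimised structure has a single imaginary frequency of 508i cm-1, and the path has a single stage.

I take the breaking bond. The optimised reactant has C1-C7 at 1.55 Å at the reactant end of the path, and the saddle point has C1-C7 at 2.08 Å at the transition state.

The forecast of 2.15 Å for C1-C7 is 0.07 Å longer than the calculated value and counts as a hit.

I take the new bond on the same terms. The product structure has C5-C8 at 1.55 Å at the product end of the path, and the saddle point has C5-C8 at 2.13 Å at the transition state.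

The forecast of 2.22 Å for C5-C8 is 0.09 Å longer than the calculated value and counts as a hit.

Lengths alone leave me one question short. I want to know how far the electrons have moved between the two ends, so I turn to bond orders.

The bond orders are of Wiberg's kind, in the IAO basis and the charges are IAO charges, at B3LYP-D3(BJ)/def2-SVP.

The saddle point carries C1-C7 with a bond order of 0.46 at the transition state and C5-C8 with a bond order of 0.44. The ring also holds C6-C1 with a bond order of 1.42 and C7-C3 with a bond order of 1.36. Beside them stand C5-C6 with a bond order of 1.47 and C3-C8 with a bond order of 1.47.

How far has each bond come? C1-C7 has covered 52% of the way to its product bond order. C5-C8 has covered 45% of the way to its product bond order. On average the two forming and breaking bonds stand at 48% of their change in bond order. The computed structure has a synchronicity of 0.92 at the transition state. I check the motion over the barrier as well. Of the stretching of the two forming and breaking bonds in the imaginary mode, C5-C8 makes up 50%.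

The blind forecast that the transition state would be early does not hold: the saddle point is central.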